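Which groups sit on or next to the reacting atoms? The step as drawn is `O=[N+]([O-])c1ccc([C:3]2=[C:8](Cl)[C:9](=[O:1])[C:6](=[O:2])[O:4]2)cc1>>[O+:2]#[C-:6].O=[N+]([O-])c1ccc([C:3](=[O:4])[C:8](Cl)=[C:9]=[O:1])cc1`.

The step drawn here, read from left to right, is a loss of carbon monoxide from a furan-2,3-dione to an alpha-oxoketene.

What is the single molecule on the left? It is a five-membered ring of four carbons and one oxygen, O4. C6 is a carbonyl carbon with O2, bonded to the ring oxygen O4 on one side and to C9 on the other. C9 is a second carbonyl carbon, with O1, next to C6. The chlorine stands on C8, next to C9. C3 carries a phenyl ring with a nitro group para to C3.

What stands on the right? Two molecules. One is carbon monoxide, made of C6 and O2, drawn with a triple bond, a positive formal charge on O2 and a negative formal charge on C6. The other is the open-chain alpha-oxoketene, whose ketene unit runs through C8 and C9 to O1 and whose ketone carbonyl is C3 with O4.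

Which bonds are gone, and which are new? Two bonds break: O4-C6 and C6-C9, the two that held C6 in the ring. No bond joins two atoms that are unbonded on the left. O4-C3 rises to a double bond. C9-C8 rises to a double bond. C8-C3 drops to a single bond. C6-O2 is drawn double on the left and triple on the right.

The geometries, the harmonic frequencies and the energies all come from one level, B3LYP-D3(BJ)/def2-SVP in the gas phase; throughout this class one molecule becomes two; each reaction energy is the difference between the separate, relaxed molecules of the two sides: what the product side has, less what the reactant side has.

The correction of this step is -4.1 kcal/mol: its reaction energy is 27.9 kcal/mol in electronic energy and 23.8 kcal/mol with zero-point energy.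

The correction is a change in zero-point energy, the energy that every vibration keeps even at absolute zero: where one molecule splits, some of its vibrations turn into translation and rotation of the two parts, which takes from the product side's zero-point energy.

Taking every class together, over 8,144 computed steps in which one molecule becomes two, none larger than 24 non-hydrogen atoms, the median correction is -3.8 kcal/mol, four in five from -5.0 kcal/mol to -2.4 kcal/mol; where no class is known, take 3.8 kcal/mol off the electronic reaction energy and keep a margin of 1.4 kcal/mol.

In this one class 350 steps are counted: median correction -4.3 kcal/mol, four fifths of them between -4.5 kcal/mol and -3.9 kcal/mol; this step's own correction lies inside that range.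

The reaction energy with zero-point energy of a further step of this class is estimated by its electronic reaction energy less 4.3 kcal/mol, the margin being 0.4 kcal/mol, that range's farthest reach from its median; neither margin says how accurate a reaction energy is at this level: each measures the spread of the correction.

This step by the coarser rule: 24.1 kcal/mol, against 23.8 kcal/mol from the calculation, a gap of 0.3 kcal/mol, inside that rule's margin of 1.4 kcal/mol.

The class's rule on this step: 27.9 kcal/mol less 4.3 kcal/mol gives 23.6 kcal/mol, 0.2 kcal/mol from the computed 23.8 kcal/mol, inside the class's margin of 0.4 kcal/mol; here the class's rule comes nearer. For steps of this kind the more reliable ωB97M-V/def2-TZVP puts the electronic reaction energy about 8 kcal/mol lower than B3LYP-D3(BJ)/def2-SVP does, which would make it about +20 kcal/mol for this step.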